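`O=[S@:4](c1ccccc1)[O:3][CH2:6][C:1](c1ccoc1)=[CH2:2]`

C2-S4 has to be made and C6-O3 has to be broken in `O=[S@:4](c1ccccc1)[O:3][CH2:6][C:1](c1ccoc1)=[CH2:2]>>O=[S:4](c1ccccc1)([CH2:2][C:1](c1ccoc1)=[CH2:6])=[O:3]`.

As drawn, from left to right, this step is a [2,3] rearrangement of an allyl sulfinate to an allyl sulfone.

What is the molecule on the left? S4 has a doubly bonded oxygen, a phenyl ring and O3 as its three neighbours, and it is drawn with a defined configuration. O3 links S4 to the methylene carbon C6. C6 is bonded to C1, and C1 has a double bond to the terminal methylene carbon C2. C1 also bears a furan ring, joined through a ring carbon that has no bond to the ring oxygen.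

What is the molecule on the right? It has the same atoms as the molecule on the left and is an isomer of it. S4 has four neighbours here: two doubly bonded oxygens, one of them O3, the phenyl ring and C2. It is drawn with no configuration. C2 is now a methylene carbon between S4 and C1, and C6 is the terminal methylene carbon of the double bond at C1.

What becomes of the other bonds among the reacting atoms? O3-S4 rises to a double bond, and O3 has S4 as its one partner in the product. C2-C1 drops to a single bond. C1-C6 rises to a double bond.

What shape do the reacting atoms take at the transition state? S4, O3, C6, C1 and C2 form a ring of five atoms.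

The comparison is of electronic energies in the gas phase; by reaction energy is meant the difference between the reactant and the product, each at its lowest located minimum; one set of geometries, optimised at B3LYP-D3(BJ)/def2-SVP, serves both levels. The reaction energy of this step is 2.2 kcal/mol at B3LYP-D3(BJ)/def2-SVP, -11.2 kcal/mol at B3LYP-D3(BJ)/def2-TZVP, a shift of -13.4 kcal/mol; so the reaction energy changes sign with the level. For this class (98 counted steps), shifts run from -15.4 kcal/mol to -12.7 kcal/mol in eight cases of ten, with a median of -14.5 kcal/mol; this step is not among those counted; it lies inside that span. On a further step of the class, its reaction energy at B3LYP-D3(BJ)/def2-SVP less 14.5 kcal/mol stands for the one at B3LYP-D3(BJ)/def2-TZVP, give or take 1.8 kcal/mol, that span's farthest reach from its median; that margin is on the change of level alone. Applied to this step, the rule turns 2.2 kcal/mol into -12.3 kcal/mol (less 14.5 kcal/mol); at B3LYP-D3(BJ)/def2-TZVP the calculation gives -11.2 kcal/mol; the two values lie 1.1 kcal/mol apart, inside the margin; if the 14.5 kcal/mol is left out, the gap comes to 13.4 kcal/mol.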